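`CN(C)C(=O)[CH:1]=[N+:4]=[N-:9].FC(F)C[C:3]#[CH:8]`

C1-C8 and N9-C3 are the two bonds that have to be made, and the drawn reaction shows where they go: `CN(C)C(=O)[CH:1]=[N+:4]=[N-:9].FC(F)C[C:3]#[CH:8]>>CN(C)C(=O)[C@@H:1]1[N:4]=[N:9][C:3](CC(F)F)=[CH:8]1`. As drawn, from left to right, this step is a 1,3-dipolar cycloaddition of a diazo compound to an alkyne. On the left stands the diazo compound: C1 carries one hydrogen and a dimethylamide group, attached through its carbonyl carbon, and is double-bonded to N4, which has a formal positive charge; N4 is double-bonded to the terminal N9, which has a formal negative charge. The second molecule is a terminal alkyne: C8 carries one hydrogen and is triple-bonded to C3, and C3 carries a methylene group whose neighbouring carbon holds two fluorines and a hydrogen. On the right stands one neutral molecule with a five-membered ring of three carbons and two adjacent nitrogens. No bond has to be cut outright. C1-N4 drops to a single bond, and C8-C3, triple in the alkyne, is a double bond in the product. C1-C8 joins the diazo carbon to the alkyne carbon with the hydrogen; N9-C3 joins the terminal nitrogen to the alkyne carbon with the side chain. C1 has four different neighbours in the product, a hydrogen, the carbonyl carbon, N4 and C8, and is drawn as a stereocentre. Reaction energies are differences between the separate, relaxed molecules of the two sides; both levels are run on one set of geometries, from B3LYP-D3(BJ)/def2-SVP; all energies are electronic energies in the gas phase. At B3LYP/def2-SVP this step's reaction energy is -44.5 kcal/mol; at B3LYP-D3(BJ)/def2-SVP it is -50.9 kcal/mol; the shift is -6.4 kcal/mol. For this class (479 counted steps), the median shift is -7.3 kcal/mol, with eight of ten between -9.5 kcal/mol and -5.5 kcal/mol; this step, one of those counted, lies inside that span. On a further step of the class, the reaction energy at B3LYP-D3(BJ)/def2-SVP is estimated as the one at B3LYP/def2-SVP less 7.3 kcal/mol, with a margin of 2.2 kcal/mol, that span's farthest reach from its median; that margin is on the change of level alone. Applied to this step, the rule turns -44.5 kcal/mol into -51.8 kcal/mol (less 7.3 kcal/mol); the value computed at B3LYP-D3(BJ)/def2-SVP is -50.9 kcal/mol; the two values lie 0.9 kcal/mol apart, inside the margin.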